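`[H]/[N:6]=[CH:4]/C.O=[C:2](OO)[CH3:1]`

The bonds of this step change in a ring of four atoms at the saddle point, C1, C2, N6 and C4, and these atoms come from two molecules: `[H]/[N:6]=[CH:4]/C.O=[C:2](OO)[CH3:1]>>C[CH:4]([NH:6][C:2](=O)OO)[CH3:1]`. A class here gathers steps in which the same bonds change; in this step a carbon-carbon bond forms, a carbon-nitrogen bond forms, a carbon-carbon bond breaks and a carbon-nitrogen double bond becomes a single bond; its fellow members are steps that start from two molecules, from a public data set, recomputed here. Of a structure only the changing bonds, and which of them have an atom in common, decide on membership; 10 non-hydrogen atoms is the largest member's size.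

One molecule, `[H]/[N:6]=[CH:4]/C`, is the imine of acetaldehyde. Its carbon C4 is doubly bonded to N6 and bears a hydrogen and a methyl group, and N6 bears a hydrogen. The other molecule, `[CH3:1][C:2](=O)OO`, is peroxyacetic acid. Its carbonyl carbon C2 bears the doubly bonded oxygen, the peroxy group with its terminal hydrogen, and the methyl carbon C1 with three hydrogens. The bond that breaks is C1-C2, between the methyl carbon and the carbonyl carbon of the acid. Two new bonds join the molecules: C4-C1 forms between the imine carbon and that methyl carbon, and N6-C2 forms between the imine nitrogen and the carbonyl carbon. C4-N6 drops to a single bond. In the product, `C[CH:4]([CH3:1])[NH:6][C:2](=O)OO`, C4 bears two methyl groups, a hydrogen and N6, while N6 bears a hydrogen and C2, and C2 bears N6 where the acid had C1.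

One level throughout, B3LYP-D3(BJ)/def2-SVP, geometries and harmonic frequencies included; 298.15 K, ideal gases at 1 atm each; in this class two molecules meet at the saddle point; each barrier is taken from the separated molecules. To the electronic barrier are added the changes in zero-point energy and thermal enthalpy and the entropy term, which is minus the temperature times the change in entropy. This step's barrier is 74.9 kcal/mol in electronic energy and 88.7 kcal/mol in free energy: a correction of +13.8 kcal/mol. Two molecules become one unit at the saddle point, so free motion turns into vibration: the entropy term alone comes to +14.3 kcal/mol. Counted over 41 of the class's steps, the correction has a median of +13.5 kcal/mol; the middle four fifths reach from +12.0 kcal/mol to +14.2 kcal/mol; the step told here lies inside that range. With only the electronic barrier of a further step in hand: add 13.5 kcal/mol, keep 1.5 kcal/mol as margin; at least four of five counted steps lay inside. Checked on this step itself: 88.4 kcal/mol from the rule, 88.7 kcal/mol from the calculation, a distance of 0.3 kcal/mol, inside the margin.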